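Two bonds have to break in `C[c:6]1[n:7][n:3][n:5](C(F)(F)F)[n:4]1>>C[C:6]#[N+:4][N-:5]C(F)(F)F.[N:7]#[N:3]`: C6-N7 and N5-N3. The step drawn here, read from left to right, is a loss of dinitrogen from a 2,5-disubstituted tetrazole to a nitrile imine. Every pair of atoms linked in the products is already linked in the reactant, and the list of changes holds no bond between atoms that start apart.

The reactant `C[c:6]1[n:7][n:3][n:5](C(F)(F)F)[n:4]1` holds one five-membered ring, built from one carbon atom and four nitrogen atoms, and it is drawn with no formal charges. Going round it from the carbon, the ring runs C6, N7, N3, N5, N4 and back to C6. Two substituents stand on this ring: a methyl group on C6, the one ring carbon, and a trifluoromethyl group on N5. The other three ring nitrogens, N3, N4 and N7, bear no substituent. N4 lies between the two substituted ring atoms, bonded to both C6 and N5.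

C6-N7 and N5-N3 stand on either side of the ring bond between N3 and N7. C6-N7 has the methyl-bearing carbon at one end, and N5-N3 has the trifluoromethyl-bearing nitrogen at one end. Their other ends, N7 and N3, are bonded to each other, and this unsubstituted pair leaves as `[N:7]#[N:3]`, dinitrogen. N3-N7 is a ring bond in the reactant and the triple bond of that small molecule in the products.

On the other side of the ring, the line of atoms from C6 through N4 to N5 stays intact, and these three atoms become the backbone of the nitrile imine `C[C:6]#[N+:4][N-:5]C(F)(F)F`. C6-N4 is drawn there as a triple bond. N4 carries a formal positive charge and N5 a formal negative charge. Both substituents keep their places, the methyl group on C6 and the trifluoromethyl group on N5, and neither group's bond to its ring atom stands among the bonds that change. One molecule thus gives two, and neither product holds a ring.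

How far a bond has come means the share that it has made of its change in Wiberg bond order between the path's two ends; energies are electronic, at B3LYP-D3(BJ)/def2-SVP, in the gas phase, counted from the minimum at the reactant end of the path. 31.4 kcal/mol is the barrier, +7.4 kcal/mol the reaction energy. The saddle point has C6-N7 at 1.75 Å (bond order 0.56) and N5-N3 at 2.18 Å (bond order 0.31). There the two breaking bonds have come 66% of their way on the mean; in its class, 74 steps computed alike, the median is 68% and eight of ten lie between 67% and 71%: this step lies at the lower edge of that span, within a point of its end. Up to a reaction energy of +20.4 kcal/mol, their median, these steps make up the less uphill half, with saddle points at a median of 68%; the other half at 69%: within a point of each other: in this class the two halves do not part; this step is of the less uphill half. Three classes computed alike, in the order of their median reaction energies, each with that median and with the median of how far the bonds have come at its saddle points: a 1,3-dipolar cycloaddition of a diazo compound to an alkyne, 233 steps: -44.0 kcal/mol, 27%; a six-electron ring closure of a dienylketene to a cyclohexa-2,4-dienone, 94 steps: -28.2 kcal/mol, 28%; this step's class, 74 steps: +20.4 kcal/mol, 68%. A next step of this step's class has 3 points to allow for around the class's median: eight of ten or more of its steps keep within that.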